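Two neutral molecules meet in this step: `C[CH2:5][OH:7].COC[C:9](c1ccccn1)=[O:1]>>C[CH:5]=[O:7].COC[C@@H:9](c1ccccn1)[OH:1]`. In `C[CH2:5][OH:7]`, C5 carries a methyl group, H5 and O7, and O7 carries H7. In `COC[C:9](=[O:1])c1ccccn1`, C9 is double-bonded to O1 and also carries a methoxymethyl group and a pyridine ring, attached through the ring carbon next to nitrogen.

The step drawn here, read from left to right, is an uncatalysed transfer of two hydrogens from an alcohol to a carbonyl group. As drawn, H5-C9 and H7-O1 form, and H5-C5 and O7-H7 break. C5-O7 rises to a double bond, and C9-O1 drops to a single bond.

From the structures, the forecaster reasoned that H5 would move as a hydride and H7 as a proton through one cyclic transition state. It thought that a hydride bridging two carbons would be poorly stabilised with no metal to hold it. It reasoned that the pyridine ring would make C9 a better hydride acceptor. The methoxymethyl group was thought to pull density from C9 as well. The methyl group on C5 should help as the hydride departs.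

For the overall energy, the forecaster reasoned that a primary alcohol would become an aldehyde and a conjugated ketone a secondary alcohol. It thought that aldehyde carbonyls were weaker than ketone carbonyls. It expected conjugation with the ring to stabilise the ketone further. The forecaster concluded that the transfer would be uphill in this direction. It assumed that the new hydroxyl group would recover part of that cost through contact with the ring nitrogen or the ether oxygen.

How high is the barrier, then? The setting, unless another is named: electronic energy, ωB97M-V/def2-TZVP//B3LYP-D3(BJ)/def2-SVP, the gas phase, with a barrier measured from the separated molecules. The saddle point stands at a barrier of 28.8 kcal/mol above the separated molecules, in electronic energy at ωB97M-V/def2-TZVP//B3LYP-D3(BJ)/def2-SVP in the gas phase. The blind forecast of 38.0 kcal/mol for the barrier in electronic energy above the separated molecules at ωB97M-V/def2-TZVP//B3LYP-D3(BJ)/def2-SVP in the gas phase came out 9.2 kcal/mol too high.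

Other levels can be applied to the same structures. The barrier in electronic energy above the separated molecules in the gas phase, always with the saddle point and the minima on both sides as optimised at B3LYP-D3(BJ)/def2-SVP, comes to 20.3 kcal/mol at B3LYP-D3(BJ)/def2-SVP, 27.5 kcal/mol at M06-2X/6-31G(d), 18.2 kcal/mol at PBE0-D3(BJ)/def2-SVP, 28.1 kcal/mol at ωB97X-D/def2-TZVP and 28.8 kcal/mol at ωB97M-V/def2-TZVP. Three shifts can then be read against the level that supplied the geometries. In electronic energy in the gas phase, the change from B3LYP-D3(BJ)/def2-SVP to M06-2X/6-31G(d)//B3LYP-D3(BJ)/def2-SVP raises the barrier, counted from the separated molecules, by 7.2 kcal/mol. Likewise, in electronic energy in the gas phase, the change from B3LYP-D3(BJ)/def2-SVP to ωB97X-D/def2-TZVP//B3LYP-D3(BJ)/def2-SVP raises the barrier, counted from the separated molecules, by 7.8 kcal/mol. For the third comparison, in electronic energy in the gas phase, the change from B3LYP-D3(BJ)/def2-SVP to PBE0-D3(BJ)/def2-SVP//B3LYP-D3(BJ)/def2-SVP lowers the barrier, counted from the separated molecules, by 2.1 kcal/mol.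

The step leads to a -1.3 kcal/mol reaction energy between the separate, relaxed molecules of the two sides, in electronic energy at ωB97M-V/def2-TZVP//B3LYP-D3(BJ)/def2-SVP in the gas phase. The blind forecast of 4.0 kcal/mol for the reaction energy in electronic energy between the separate, relaxed molecules of the two sides at ωB97M-V/def2-TZVP//B3LYP-D3(BJ)/def2-SVP in the gas phase came out 5.3 kcal/mol too high. The path itself has a -1.7 kcal/mol reaction energy between the minima at the two ends of the path, in electronic energy at ωB97M-V/def2-TZVP//B3LYP-D3(BJ)/def2-SVP in the gas phase. Its geometry level gives a 0.3 kcal/mol reaction energy between the minima at the two ends of the path, in electronic energy at B3LYP-D3(BJ)/def2-SVP in the gas phase.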